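What sits on the reacting atoms? In `[CH2:2]=[N+:1]([O-:9])c1ccccc1` a phenyl ring stands on N1, which also carries O9 and the methylene end C2. In `[CH2:5]=[C:7](C)C` two methyl groups stand on C7, and C5 is a bare methylene end. The step as drawn is `c1ccc([N+:1](=[CH2:2])[O-:9])cc1.C[C:7](C)=[CH2:5]>>C[C:7]1(C)[CH2:2][N:1](c2ccccc2)[O:9][CH2:5]1`, in which C2-C7 and O9-C5 form. The step drawn here, read from left to right, is a 1,3-dipolar cycloaddition of a nitrone to an alkene.

What would one expect from these groups? The forecaster reasoned that the phenyl ring on N1 would stabilise the reactant and raise the barrier a little. The two methyl groups on C7 should push the barrier up as well. The forecaster thought that those methyl groups might also help the transition state. The forecaster concluded that the barrier would end up somewhat on the high side. For the reaction energy the forecaster reasoned that two pi bonds would be traded for two sigma bonds and a ring. It expected a strongly negative value. The lost phenyl conjugation and the two methyl groups on C7 should temper that value slightly.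

How high is the climb? Unless something else is named, barriers are counted from the separated molecules and given in electronic energy, in the gas phase, at ωB97M-V/def2-TZVP//B3LYP-D3(BJ)/def2-SVP. The calculation gives a 13.3 kcal/mol barrier in electronic energy above the separated molecules at ωB97M-V/def2-TZVP//B3LYP-D3(BJ)/def2-SVP in the gas phase. On the height of this climb, the blind forecast of 19.0 kcal/mol for the barrier in electronic energy above the separated molecules at ωB97M-V/def2-TZVP//B3LYP-D3(BJ)/def2-SVP in the gas phase lies 5.7 kcal/mol over the calculated value.

Where does that count begin? The reactant end of the path offers a second starting point, the complex of the two partners. That start yields a 17.9 kcal/mol barrier in electronic energy above the complex of the two partners at ωB97M-V/def2-TZVP//B3LYP-D3(BJ)/def2-SVP in the gas phase. Counted from the complex of the two partners the barrier in electronic energy at B3LYP-D3(BJ)/def2-SVP in the gas phase is 6.1 kcal/mol higher than counted from the separated molecules. One caution: in a basis of this size each partner borrows the other's basis functions once the two are close, which lowers the complex and the transition state by a few kcal/mol against the separated molecules (basis-set superposition).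

What do other methods make of the same geometries? The barrier in electronic energy above the separated molecules in the gas phase, always with the saddle point and the minima on both sides as optimised at B3LYP-D3(BJ)/def2-SVP, comes to 7.3 kcal/mol at B3LYP-D3(BJ)/def2-SVP, 12.1 kcal/mol at B3LYP-D3(BJ)/def2-TZVP, 6.2 kcal/mol at PBE0-D3(BJ)/def2-SVP and 13.3 kcal/mol at ωB97M-V/def2-TZVP. Step by step, from B3LYP-D3(BJ)/def2-SVP to B3LYP-D3(BJ)/def2-TZVP//B3LYP-D3(BJ)/def2-SVP the barrier, counted from the separated molecules, rises by 4.8 kcal/mol; both barriers are in electronic energy in the gas phase. For the other functional, from B3LYP-D3(BJ)/def2-SVP to PBE0-D3(BJ)/def2-SVP//B3LYP-D3(BJ)/def2-SVP the barrier, counted from the separated molecules, falls by 1.1 kcal/mol; both barriers are in electronic energy in the gas phase.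

Last comes the surrounding medium. Going from the gas phase to a conductor-like polarizable continuum model of toluene at B3LYP-D3(BJ)/def2-SVP, in electronic energy, raises the barrier, counted from the separated molecules, by 1.3 kcal/mol, and going from the gas phase to the SMD (solvation model based on density) continuum model of toluene at B3LYP-D3(BJ)/def2-SVP, in electronic energy, raises the barrier, counted from the separated molecules, by 1.5 kcal/mol. For the other solvent, going from the gas phase to a conductor-like polarizable continuum model of acetonitrile at B3LYP-D3(BJ)/def2-SVP, in electronic energy, raises the barrier, counted from the separated molecules, by 2.4 kcal/mol, and going from the gas phase to the SMD (solvation model based on density) continuum model of acetonitrile at B3LYP-D3(BJ)/def2-SVP, in electronic energy, raises the barrier, counted from the separated molecules, by 1.9 kcal/mol.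

Where does the step lead? It ends in `C[C:7]1(C)[CH2:5][O:9][N:1](c2ccccc2)[CH2:2]1`, a ring of five atoms closed by the new bonds C2-C7 and O9-C5. The step has a -36.3 kcal/mol reaction energy in electronic energy between the separate, relaxed molecules of the two sides at ωB97M-V/def2-TZVP//B3LYP-D3(BJ)/def2-SVP in the gas phase. The blind forecast of -31.0 kcal/mol for the reaction energy in electronic energy between the separate, relaxed molecules of the two sides at ωB97M-V/def2-TZVP//B3LYP-D3(BJ)/def2-SVP in the gas phase lies 5.3 kcal/mol over the calculated value. The path shows a -32.1 kcal/mol reaction energy in electronic energy between the minima at the two ends of the path at ωB97M-V/def2-TZVP//B3LYP-D3(BJ)/def2-SVP in the gas phase. It also shows a -27.8 kcal/mol reaction energy in electronic energy between the minima at the two ends of the path at B3LYP-D3(BJ)/def2-SVP in the gas phase.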